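Which bonds are made and which are lost in the step `C/[N:1]=[C:6](\C1OCCO1)[O:3][c:9]1ccccc1>>C[N:1]([C:6](C1OCCO1)=[O:3])[c:9]1ccccc1`, and what is each molecule in it? On the left, C9 is a carbon of a phenyl ring and has no hydrogen on it. O3 links that ring to C6. C6 also bears a dioxolane ring, attached through the ring carbon that stands between the two ring oxygens. N1 bears a methyl group. The dioxolane is a saturated ring of five atoms, two of them oxygen. The step drawn here, read from left to right, is a Chapman rearrangement. The reactant `C/[N:1]=[C:6](/[O:3][c:9]1ccccc1)C1OCCO1` is an imidate, a single neutral molecule in which N1 and C6 share a double bond and O3 is the oxygen of an aryl ether link. The product `C[N:1]([C:6](=[O:3])C1OCCO1)[c:9]1ccccc1` is a tertiary amide, again a single neutral molecule, and its formula is that of the reactant, which makes the two structures isomers. On the product side the new bond is C9-N1, which joins the phenyl ring to the nitrogen. C9-O3 is gone from that side, and O3 is now bound to C6 alone. C6-N1 drops to a single bond. O3-C6 rises to a double bond, which makes C6 the carbonyl carbon of the amide. N1 on the right carries three single bonds, to the methyl carbon, to C6 and to C9. One bond forms and one breaks as drawn, and no atom has a formal charge on either side. The class is one in which one molecule becomes another; both reaction energies are taken between the reactant and the product, each at its lowest located minimum, the reactant side's energy being taken off the product side's; a single level serves throughout, B3LYP-D3(BJ)/def2-SVP in the gas phase, for geometries and harmonic frequencies too; 298.15 K, every species an ideal gas at 1 atm. For this step the calculation gives a reaction energy of -23.7 kcal/mol in electronic energy and of -21.8 kcal/mol in free energy: its correction is +1.9 kcal/mol. By itself the entropy term is +1.2 kcal/mol: no molecule is gained or lost, so little free motion is traded for vibration or back; zero-point energy and thermal enthalpy make up the other +0.7 kcal/mol of the correction. Over 14,077 computed steps of every class in which one molecule becomes another (up to 26 non-hydrogen atoms), the median correction is 0.0 kcal/mol, four in five from -1.7 kcal/mol to +2.8 kcal/mol; without a class to go by, the estimate is the electronic reaction energy itself, give or take 2.8 kcal/mol. Set apart as this class, 151 counted steps show a median correction of +1.0 kcal/mol, with +0.4 kcal/mol to +1.9 kcal/mol for four in five; the step told here stands at the upper end of that range. The class's rule gives a further step's reaction energy in free energy as its electronic reaction energy plus 1.0 kcal/mol, give or take 0.9 kcal/mol, that range's farthest reach from its median; such a margin covers the correction alone and says nothing of how accurate either reaction energy is. Here the rule by the count of molecules leaves -23.7 kcal/mol as it stands, and the calculation gives -21.8 kcal/mol: a gap of 1.9 kcal/mol, inside that rule's margin of 2.8 kcal/mol. The class's rule yields -23.7 kcal/mol plus 1.0 kcal/mol, that is -22.7 kcal/mol, and leaves 0.9 kcal/mol to the computed -21.8 kcal/mol: inside the class's margin of 0.9 kcal/mol; here the class's rule comes nearer.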